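On seeing `FC(F)[CH2:6][OH:9].c1coc([CH:5]=[O:3])n1>>FC(F)[CH:6]=[O:9].c1coc([CH2:5][OH:3])n1`, the forecaster thought that H6 and H9 would both be in flight at once. The step drawn here, read from left to right, is an uncatalysed transfer of two hydrogens from an alcohol to a carbonyl group. Partner A is `[OH:9][CH2:6]C(F)F`, which bears H6, C6, H9 and O9, and partner B is `[O:3]=[CH:5]c1ncco1`, which bears O3 and C5. In partner A, C6 carries H6 and the hydroxyl group made of O9 and H9, and the neighbouring carbon bears two fluorines. In partner B, C5 is the aldehyde carbon, doubly bonded to O3 and attached to the ring carbon that lies between the oxygen and the nitrogen of the five-membered oxazole ring. Read from left to right, partner A ends as the aldehyde `[O:9]=[CH:6]C(F)F` and partner B as the alcohol `[OH:3][CH2:5]c1ncco1`. H6-C6 and O9-H9 break, H6-C5 and H9-O3 form, C6-O9 rises to a double bond and C5-O3 drops to a single bond.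

The forecaster reasoned that H6 would have to pass between two carbons with no metal or Lewis acid to polarise the carbonyl. It judged that this neutral passage would be expensive. The forecaster argued that the difluoromethyl group would withdraw electron density and make H6 a poorer hydride, which would add to the cost. It thought that the oxazole ring would make C5 a better hydride acceptor and compensate in part. The forecaster inferred that fluorines next to the new carbonyl would destabilise the aldehyde, and that the step would therefore be endothermic. Such a step should have its transition state pushed toward the product side, so the forecaster pictured a late saddle point. In a late structure, H6-C6 should be stretched beyond the midpoint. O9-H9 should be stretched to a lesser degree, since a proton should move easily between two oxygens. The forecaster concluded that the intrinsic cost of the hydride passage and the endothermicity would both go into the barrier.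

Geometry comes first in the calculation, energies afterwards. Along the path the bonds change in one stage, and the saddle point between the two ends has a single imaginary frequency of 1385i cm-1. The carbon-hydrogen bond that breaks shows H6-C6 at 1.11 Å at the reactant end of the path and H6-C6 at 1.34 Å at the transition state. The forecast of 1.40 Å for H6-C6 came out 0.06 Å too long, which counts as a hit. The oxygen-hydrogen bond that breaks shows O9-H9 at 0.97 Å at the reactant end of the path and O9-H9 at 1.26 Å at the transition state. The forecast of 1.20 Å for O9-H9 came out 0.06 Å too short, which counts as a hit. The guess that O9-H9 would be stretched less than H6-C6 does not hold, however: O9-H9 has lengthened more. The new carbon-hydrogen bond appears with H6-C5 at 1.37 Å, and the path ends with H6-C5 at 1.11 Å at the product end of the path. The new oxygen-hydrogen bond appears with H9-O3 at 1.13 Å at the transition state, and the path ends with H9-O3 at 0.97 Å at the product end of the path.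

Electrons are the next question. The charges are IAO charges and the bond orders are of Wiberg's kind, in the IAO basis, at B3LYP-D3(BJ)/def2-SVP. Charge passes between the two molecules: partner A has given up 0.18 e of charge at the transition state, and partner B has taken up 0.18 e of charge at the transition state. Among the bonds to the two travelling hydrogens, the bond order of O9-H9 at the transition state, 0.37, is smaller than that of H6-C6, 0.47, and the bond order of H9-O3 at the transition state, 0.50, is larger than that of H6-C5, 0.44. The heavy-atom skeleton of the two reacting carbonyl ends shows a C6-O9 bond order of 1.35 at the transition state and a C5-O3 bond order of 1.28. How far has each bond come? H6-C6 has covered 50% of the way to its product bond order, and H6-C5 has covered 48% of the way to its product bond order. On the oxygen side, O9-H9 has covered 59% of the way to its product bond order, and H9-O3 has covered 60% of the way to its product bond order. H6-C6 and H6-C5 are about equally far along at the transition state, and at the transition state, H9-O3 and O9-H9 are about equally far along. The four forming and breaking bonds have made 54% of their change in bond order on average at the transition state, with a synchronicity of 0.93 at the transition state. The blind forecast that the transition state would be late does not hold: the saddle point is central.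

With the geometry in hand, the energies can be read. The setting, unless another is named: electronic energy, M06-2X/def2-TZVP//B3LYP-D3(BJ)/def2-SVP, the gas phase, with a barrier measured from the complex of the two partners. The balance of the step between its two ends comes to a reaction energy of 5.9 kcal/mol in electronic energy between the minima at the two ends of the path at M06-2X/def2-TZVP//B3LYP-D3(BJ)/def2-SVP in the gas phase. Next comes the cost of bringing each molecule to its shape at the saddle point. The electronic distortion energy of partner A at B3LYP-D3(BJ)/def2-SVP in the gas phase, 59.2 kcal/mol, is larger than that of partner B, 14.7 kcal/mol. The 59.2 kcal/mol of electronic energy to distort partner A, the 14.7 kcal/mol of electronic energy to distort partner B and the electronic interaction energy of -48.4 kcal/mol between them add up to the barrier of 25.5 kcal/mol in electronic energy above the separated molecules at B3LYP-D3(BJ)/def2-SVP in the gas phase. For the climb over the saddle point, the calculation arrives at a 37.9 kcal/mol barrier in electronic energy above the complex of the two partners at M06-2X/def2-TZVP//B3LYP-D3(BJ)/def2-SVP in the gas phase. The blind forecast of 40.0 kcal/mol for the barrier in electronic energy above the complex of the two partners at M06-2X/def2-TZVP//B3LYP-D3(BJ)/def2-SVP in the gas phase came out 2.1 kcal/mol too high.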